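Start with the drawing. The molecule `COC(=O)[N-:8][N+:7](C)=[CH2:2]` has a methylene end at C2 and a negatively charged nitrogen, N8, that carries the methoxycarbonyl group. The alkyne `OC[C:3]#[CH:6]` has C6 at its end, with only a hydrogen on it, and a hydroxymethyl group on C3. Its counterpart `C[C:3]#[CH:6]` has a methyl group in that place on C3. The reaction as drawn is `COC(=O)[N-:8][N+:7](C)=[CH2:2].OC[C:3]#[CH:6]>>COC(=O)[N:8]1[N:7](C)[CH2:2][CH:6]=[C:3]1CO`. C2-C6 forms and N8-C3 forms. The ring drawn in the product `COC(=O)[N:8]1[C:3](CO)=[CH:6][CH2:2][N:7]1C` has five atoms. The group that varies sits on C3, an atom that gains a bond, and the incoming atom there is N8.

From the structures one would expect the two groups to act much alike on the alkyne. The forecaster reasoned that the oxygen of the hydroxymethyl group would pull slightly on the alkyne and make it marginally easier for the nucleophilic dipole to attack. The forecaster judged that the extra size of the group at C3 would matter little while the new bond to N8 stayed long. The forecaster thought the effect that counts should come from the gas-phase model itself. It pictured the hydroxyl hydrogen reaching the carbonyl oxygen of the group on N8 in the transition state. That contact would be out of reach in the separated molecules because the alcohol and the carbonyl group would sit on different molecules. The forecaster concluded that the hydroxymethyl member would have the lower barrier, and it guessed a figure for the gap.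

Unless the sentence names something else, read every energy as electronic energy at ωB97M-V/def2-TZVP on geometries from B3LYP-D3(BJ)/def2-SVP in the gas phase and every barrier as measured from the separated molecules. On the two barriers, the blind forecast that the hydroxymethyl member would have the lower barrier holds: the barrier in electronic energy above the separated molecules at ωB97M-V/def2-TZVP//B3LYP-D3(BJ)/def2-SVP in the gas phase for the hydroxymethyl member, 2.1 kcal/mol, is lower than that for the methyl member, 7.0 kcal/mol. The blind forecast of 2.0 kcal/mol for the gap by which the hydroxymethyl member would lie below the other, both barriers taken in electronic energy above the separated molecules at ωB97M-V/def2-TZVP//B3LYP-D3(BJ)/def2-SVP in the gas phase, came out 2.9 kcal/mol too small. In the calculation, the barrier in electronic energy above the separated molecules at ωB97M-V/def2-TZVP//B3LYP-D3(BJ)/def2-SVP in the gas phase of the hydroxymethyl member lies 4.9 kcal/mol below that of the methyl member. The energies from the geometry step give a second reading: the barrier in electronic energy above the separated molecules at B3LYP-D3(BJ)/def2-SVP in the gas phase for the hydroxymethyl member, -4.4 kcal/mol, is lower than that for the methyl member, 1.9 kcal/mol.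

Now to the transition states, starting at the carbon that carries the group. The bond to ask about there is N8-C3. The bond orders are of Wiberg's kind, in the IAO basis, at B3LYP-D3(BJ)/def2-SVP. Set side by side, the two members are about the same in the N8-C3 distance, the share of its change in bond order that C2-C6 has made and the share of its change in bond order that N8-C3 has made, all at the transition state. What differs is the bond at the other end of the alkyne. At the methylene end, C2-C6 at the transition state of the hydroxymethyl member, 2.27 Å, is longer than that bond at the transition state of the methyl member, 2.19 Å. For the place of the saddle point along the path, the transition state is early in both members.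

The step ends at `COC(=O)N1C(CO)=CCN1C` and `COC(=O)N1C(C)=CCN1C`, and the reaction energy in electronic energy between the separate, relaxed molecules of the two sides at ωB97M-V/def2-TZVP//B3LYP-D3(BJ)/def2-SVP in the gas phase for the hydroxymethyl member, -72.1 kcal/mol, is lower than that for the methyl member, -66.3 kcal/mol.

How does the C2-C6 distance at the transition state go with the barrier in this pair?

In this pair the lower barrier in electronic energy above the separated molecules at ωB97M-V/def2-TZVP//B3LYP-D3(BJ)/def2-SVP in the gas phase goes with the longer C2-C6 distance at the transition state.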